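`N#CC[C:2](CC#N)=[S+:6][O-:5].C[C:3]#[C:4]CO`

Two bonds have to be made, C2-C3 and O5-C4, and the drawing shows no bond broken, in the reaction `N#CC[C:2](CC#N)=[S+:6][O-:5].C[C:3]#[C:4]CO>>C[C:3]1=[C:4](CO)[O:5][S:6][C:2]1(CC#N)CC#N`. As drawn, from left to right, this step is a 1,3-dipolar cycloaddition of a sulfine (a thiocarbonyl oxide) to an alkyne. One reactant is the sulfine `N#CC[C:2](CC#N)=[S+:6][O-:5]`. Its carbon C2 carries two cyanomethyl groups and is double-bonded to S6, which has a formal positive charge and bears O5 with a formal negative charge. The other reactant is the alkyne `C[C:3]#[C:4]CO`, an alcohol whose triple bond C3-C4 has a methyl group on C3 and a hydroxymethyl group on C4. The product `C[C:3]1=[C:4](CO)[O:5][S:6][C:2]1(CC#N)CC#N` is a molecule with a five-membered ring made of one sulfur, one oxygen and three carbons. The new bond C2-C3 joins the carbon with the two cyanomethyl groups to the alkyne carbon with the methyl group. The new bond O5-C4 joins the sulfine oxygen to the alkyne carbon with the hydroxymethyl group. The ring oxygen O5 comes from the sulfine, and the hydroxyl oxygen of the alcohol stands outside the ring. C2-S6 drops to a single bond, and C3-C4 is a double bond on the product side. The formal charges on S6 and O5 are gone from the product as drawn. Only the level of the energy changes: the geometries are those of B3LYP-D3(BJ)/def2-SVP; all energies are electronic energies in the gas phase; reaction energies are differences between the separate, relaxed molecules of the two sides. The reaction energy of this step is -65.4 kcal/mol at B3LYP-D3(BJ)/def2-SVP, -45.8 kcal/mol at B3LYP-D3(BJ)/def2-TZVP; the shift is +19.6 kcal/mol. Among the 679 steps counted for this class, the same change of level shifts the reaction energy by +19.0 kcal/mol in the median, by +17.7 kcal/mol to +20.7 kcal/mol in eight of ten; this step, one of those counted, lies inside that span. On a further step of the class, its reaction energy at B3LYP-D3(BJ)/def2-SVP plus 19.0 kcal/mol stands for the one at B3LYP-D3(BJ)/def2-TZVP, usually to within 1.7 kcal/mol, that span's farthest reach from its median; such a margin covers the move from one level to the other and says nothing of the error left at the second. Applied to this step, the rule turns -65.4 kcal/mol into -46.4 kcal/mol (plus 19.0 kcal/mol), against -45.8 kcal/mol at B3LYP-D3(BJ)/def2-TZVP, 0.6 kcal/mol away, inside the margin.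

How often such an estimate holds was counted on some computed cases of the class; for further cases it may hold less often.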